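`C[C@]12C[C@H:9]1[CH2:4]O2`

Seeing the two structures, the forecaster thought at once of a four-centre loss of dihydrogen from two neighbouring saturated carbons. The forecaster judged this to be about the most demanding closed-shell event a carbon skeleton could undergo. The forecaster reasoned that the two carbon-hydrogen bonds are strong and point roughly parallel, and that the new hydrogen-hydrogen bond would pay back only once both old bonds were largely gone. On the surroundings, the forecaster argued that a double bond at a bridgehead of a fused three- and four-membered ring would make the product side costly. The forecaster held that neither the ring oxygen next to C4 nor the methyl group would help. The barrier was therefore expected to sit somewhat above that of dihydrogen loss from a plain alkane. The forecaster inferred that such a costly four-centre step should have a late transition state, with C4-H4 clearly stretched and H9-H4 expected to be near its final length.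

Note to self, what the drawing says. The reactant is `C[C@]12C[C@H:9]1[CH2:4]O2`, and the whole step is `C[C@]12C[C@H:9]1[CH2:4]O2>>C[C@]12C[C:9]1=[CH:4]O2.[H][H]`. C9 belongs to both small rings and carries H9. C4 is the ring carbon bonded to the oxygen and carries H4. C9-H9 breaks, C4-H4 breaks, H9-H4 forms, and C9-C4 rises to a double bond. The four reacting atoms close a ring of four at the saddle point.

Geometry next. The two carbon-hydrogen bonds look alike in the reactant: the calculation gives C9-H9 measuring 1.09 Å in the reactant as the data set optimised it and C4-H4 measuring 1.10 Å. At the saddle point it gives lengths of 1.04 Å for H9-H4 and 1.38 Å for C9-H9 and 2.11 Å for C4-H4 at the transition state. For reference on the product side, the calculation gives H9-H4 measuring 0.75 Å in the products as the data set optimised them together. The mode at the saddle point is a single imaginary frequency of 1852i cm-1.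

How far has each bond come? A convention before that: the charges are IAO charges and the bond orders are of Wiberg's kind, in the IAO basis, at B3LYP-D3(BJ)/def2-SVP on the data set's geometries. On the two breaking bonds: C9-H9 stands at 52% of its change in bond order at the transition state, and C4-H4 stands at 81% of its change in bond order. On the forming one: H9-H4 stands at 43% of its change in bond order. As an average, the three forming and breaking bonds have made 59% of their change in bond order on average. The carbon pair shows a bond order of 1.12 for C9-C4.

The charges are worth keeping in these notes. In the reactant the calculation gives a charge of 0.13 e on H4 in the reactant as the data set optimised it and a charge of -0.03 e on C4. At the transition state it gives a charge of -0.29 e on H4 at the transition state and a charge of 0.28 e on C4. On the other side of the four-membered ring it gives a charge of -0.35 e on C9 and a charge of 0.14 e on H9.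

Now the energies, with the convention stated once: unless something else is named, an energy here is an electronic energy with zero-point energy at B97-D3/def2-mSVP in the gas phase, and a barrier is counted from the reactant as the data set optimised it. The energies at B97-D3/def2-mSVP are those of the data set of Grambow, Pattanaik and Green; the set checked that the motion of the imaginary mode fits the bonds that change and reports no path followed down from the saddle point; bond orders, charges and any energy named at B3LYP-D3(BJ)/def2-SVP are ours, on the data set's geometries. For the climb the calculation gives a 110.3 kcal/mol barrier in electronic energy with zero-point energy at B97-D3/def2-mSVP in the gas phase (above the reactant as the data set optimised it). Between the two sides it gives a reaction energy of 66.4 kcal/mol in electronic energy with zero-point energy at B97-D3/def2-mSVP in the gas phase (between the two sides as the data set optimised them). For the back reaction it gives a reverse barrier of 43.9 kcal/mol in electronic energy with zero-point energy at B97-D3/def2-mSVP in the gas phase (above the products as the data set optimised them together, as one complex).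

Verdicts, item by item. On the barrier: the blind forecast of 122.0 kcal/mol for the barrier in electronic energy with zero-point energy at B97-D3/def2-mSVP in the gas phase (above the reactant as the data set optimised it) came out 11.7 kcal/mol too high. On the forming bond: the blind forecast of 0.98 Å for H9-H4 at the transition state came out 0.06 Å too short, which counts as a hit. On the bond at the carbon next to oxygen: the forecast of 1.50 Å for C4-H4 came out 0.61 Å too short. On the look of the saddle point: the blind forecast that the transition state would be late does not hold: the transition state is central.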